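Look at the chain with me before anything moves. The reactant is `C=[C:3]=[CH:8][CH:6]=[C:4]=O`, and the product is `C=[C:3]1[CH:6]2[C:4](=O)[CH:8]12`. C3 is the middle carbon of a cumulated unit and carries a terminal methylene group on its outer side. C4 is doubly bonded to oxygen and to C6. C8 and C6 each carry one hydrogen and are joined to each other by the single bond in the middle of the chain. So the four carbons run C3, C8, C6, C4.

Which bonds must appear? Two of them. C6-C3 forms, and C8-C4 forms. Each new bond makes a three-membered ring, and the two rings share the C6-C8 edge. The methylene group stays on C3 and the oxygen stays on C4. In the drawing, C8-C3 drops to a single bond, and C6-C4 drops to a single bond as well.

What would you expect with no computer at hand? A forecaster who saw only the structures reasoned as follows. The forecaster judged C4 to be the most electrophilic site and C8 to be the most available donor, so it expected that pair to bond ahead of the other, but it was probably mistaken about the donor, as the ketene carbon C6 should be more nucleophilic than C8. It thought that C3 would commit only afterwards, so that a single transition state would be crossed with two distinguishable stages of bond making. The forecaster reasoned that the product should cost a great deal to build from an open conjugated chain, and it expected the transition state to lie toward the product side. The forecaster argued that the chain would have to be distorted before any bonding reward arrived, and on this ground it guessed its height for the barrier.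

Now walk along the path. Two conventions come beforehand. For energies, unless something else is named, an energy here is an electronic energy at B3LYP-D3(BJ)/def2-SVP in the gas phase, and a barrier is counted from the minimum at the reactant end of the path. For bonds, by bond order is meant the Wiberg bond order in the IAO basis.

Where do the two new contacts stand on the way to the top? Keep your eye on both carbon-carbon distances: the calculation gives that at 25% of the stretch of the path in which the bonds change the electronic energy at B3LYP-D3(BJ)/def2-SVP in the gas phase is 48.9 kcal/mol above the minimum at the reactant end of the path, with C6-C3 at 1.85 Å (bond order 0.38), C8-C4 at 2.29 Å (0.17).

How high is the top? The calculation gives a 51.2 kcal/mol barrier in electronic energy above the minimum at the reactant end of the path at B3LYP-D3(BJ)/def2-SVP in the gas phase. Beside it stands a 51.3 kcal/mol barrier in electronic energy above the minimum at the reactant end of the path at ωB97M-V/def2-TZVP//B3LYP-D3(BJ)/def2-SVP in the gas phase. On the height, the blind forecast of 40.0 kcal/mol for the barrier in electronic energy above the minimum at the reactant end of the path at B3LYP-D3(BJ)/def2-SVP in the gas phase came out 11.2 kcal/mol too low.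

Where does that top lie? The calculation finds that the transition state lies at 34% of the stretch of the path in which the bonds change. On the position, the blind forecast that the transition state would be late does not hold: judged by how far the bond changes have come, the transition state is early.

Now go beyond the top and look again at the same two contacts, this time close to the product end. There the calculation gives that at 75% of the stretch of the path in which the bonds change the electronic energy at B3LYP-D3(BJ)/def2-SVP in the gas phase is 39.4 kcal/mol above the minimum at the reactant end of the path, with C6-C3 at 1.52 Å (bond order 0.87), C8-C4 at 1.82 Å (0.65).

Which of the two bonds sets the pace? In the calculation, C6-C3 is half changed at 33% of the stretch of the path in which the bonds change, and C8-C4 is half changed at 66% of that stretch. On the sequence, the blind forecast that C8-C4 would change before C6-C3 along the path does not hold: along the path C6-C3 changes before C8-C4.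

And how many stages does the path have? On that question, the forecast that the path would run in two stages does not hold: along the path the bonds change in one stage.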